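`N#Cc1ccc(/[CH:9]=[CH:8]/[CH2:5][S:3][C:2]#[N:1])cc1`

I read the drawing. C9 bears the aryl ring, and that ring carries a cyano group para to C9. C9 is double-bonded to C8. C8 is joined to C5, a methylene end. C5 bears S3. S3 bears C2, and C2 is triple-bonded to N1. So the thiocyanate group sits on C5, at the end of the allyl unit away from the ring.

I write the step down: `N#Cc1ccc(/[CH:9]=[CH:8]/[CH2:5][S:3][C:2]#[N:1])cc1>>N#Cc1ccc([C@H:9]([N:1]=[C:2]=[S:3])[CH:8]=[CH2:5])cc1`.

I read off the changes. N1-C9 forms. S3-C5 breaks. C5-C8 rises to a double bond. C8-C9 drops to a single bond. C2-S3 rises to a double bond. N1-C2 drops from a triple to a double bond.

The step drawn here, read from left to right, is a [3,3]-sigmatropic rearrangement of an allylic cyanate or thiocyanate to an isocyanate or isothiocyanate.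

The ring at the transition state holds six atoms: N1, C2, S3, C5, C8 and C9.

Now I set down what a forecaster made of these structures. The forecaster expected a single stage, with one transition state and no intermediate. The forecaster reasoned that the thiocyanate unit would be an excellent leaving group. N1 should be a weak nucleophile, so S3-C5 should loosen ahead of N1-C9. The forecaster argued that N1 would engage C9 only once the allyl fragment had begun to flatten. The transition state should sit about midway. The forecaster thought that the barrier would come from a weak carbon-sulfur bond breaking and from the linear unit bending to let N1 reach C9. It expected the para cyano group to raise that barrier slightly.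

I check these one at a time along the path. I need my yardstick for energies. Unless something else is named, barriers are counted from the minimum at the reactant end of the path and given in electronic energy, in the gas phase, at B3LYP-D3(BJ)/def2-SVP. I need one for bonds too. Bond orders are Wiberg bond orders in the IAO basis and charges are IAO charges.

I walk the path from the reactant end. My eye stays on N1-C9 and S3-C5. 1% into the stretch of the path in which the bonds change, the electronic energy at B3LYP-D3(BJ)/def2-SVP in the gas phase stands at 5.4 kcal/mol above the minimum at the reactant end of the path; N1-C9 is 2.77 Å long (bond order 0.02), S3-C5 is 1.99 Å long (0.84).

Where does the transition state lie? The transition state lies at 54% of the stretch of the path in which the bonds change. I check N1-C9 and S3-C5 there. 54% into the stretch of the path in which the bonds change, the electronic energy at B3LYP-D3(BJ)/def2-SVP in the gas phase stands at 18.6 kcal/mol above the minimum at the reactant end of the path; N1-C9 is 2.10 Å long (bond order 0.33), S3-C5 is 2.80 Å long (0.21).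

On position: the blind forecast that the transition state would be central holds: the two forming and breaking bonds have made 55% of their change in bond order at the transition state, on average: by that measure (under 40% early, over 60% late) it is central; where it lies on the way, in per cent of the stretch, is another measure.

Do S3-C5 and N1-C9 change together or one after the other? The blind forecast that S3-C5 would change before N1-C9 along the path holds: along the path N1-C9 lags behind S3-C5. I want both bonds on the same scale. S3-C5 reaches half of its change at 31% of the stretch of the path in which the bonds change, and N1-C9 reaches half of its change at 63% of that stretch.

How many stages does the path have? The blind forecast that the path would run in one stage holds: the path has a single stage.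

Now I turn to the height of the climb. On this same path I find a 27.1 kcal/mol barrier above the minimum at the reactant end of the path, in electronic energy at ωB97M-V/def2-TZVP//B3LYP-D3(BJ)/def2-SVP in the gas phase. The geometry's own level gives an 18.6 kcal/mol barrier above the minimum at the reactant end of the path, in electronic energy at B3LYP-D3(BJ)/def2-SVP in the gas phase. The blind forecast of 27.0 kcal/mol for the barrier in electronic energy above the minimum at the reactant end of the path at B3LYP-D3(BJ)/def2-SVP in the gas phase proved 8.4 kcal/mol too high.

From the point at 54% of the stretch of the path in which the bonds change, the energy has 24.5 kcal/mol yet to fall to the minimum at the product end of the path. The calculation gives a reaction energy that comes to -5.9 kcal/mol between the minima at the two ends of the path, in electronic energy at B3LYP-D3(BJ)/def2-SVP in the gas phase. On the same geometries the more reliable ωB97M-V/def2-TZVP gives this step a reaction energy of -0.2 kcal/mol.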